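`C[C:1](C)=[CH:10]F.Fc1cc(F)cc([C:3](=[O:4])[O:5][OH:7])c1>>C[C:1]1(C)[C@H:10](F)[O:7]1.Fc1cc(F)cc([C:3]([OH:4])=[O:5])c1`

`C[C:1](C)=[CH:10]Br.Fc1cc(F)cc([C:3](=[O:4])[O:5][OH:7])c1>>C[C:1]1(C)[C@H:10](Br)[O:7]1.Fc1cc(F)cc([C:3]([OH:4])=[O:5])c1`

Read from left to right, both reactions drawn here are of one class: each is an epoxidation of an alkene by a peracid (the Prilezhaev reaction).

Both the fluoro member and the bromo member use the same peracid, an aromatic ring that carries a peroxy acid group and two fluorine atoms, each meta to that group. In the peroxy acid group, C3 has a double bond to O4 and a single bond to O5; O5 is joined to O7, and O7 to H7. Both alkenes have a double bond between C1 and C10, with two methyl groups on C1 and one hydrogen on C10. The bond changes are also the same in both members: three bonds form and two break. C1-O7 forms and C10-O7 forms, so O7 bridges the two alkene carbons. O7-O5 breaks, O7-H7 breaks, and H7-O4 forms. C1-C10 drops to a single bond, C3-O4 drops to a single bond, and O5-C3 rises to a double bond. The one group that is changed is the halogen on C10: fluorine in the fluoro member, bromine in the bromo member. It sits directly on an atom that gains a bond to O7, and it stays attached to C10 in the product. One product is an epoxide, a three-membered ring of two carbons and one oxygen, with both methyl groups on one ring carbon and the halogen and hydrogen on the other. The other is the difluorinated benzoic acid, in which O5 is the carbonyl oxygen and O4 carries the former H7.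

The numbers compared are barriers at B3LYP-D3(BJ)/def2-SVP in the gas phase; one set of geometries, from B3LYP-D3(BJ)/def2-SVP, serves both kinds of energy, and the harmonic frequencies come from there too; at 1.0 kcal/mol or less a gap counts as too close to call; a barrier means, for both members, the height above the separated molecules; the zero-point-corrected energy is the electronic energy plus the zero-point energy of the harmonic vibrations.

The fluoro member comes to a barrier of 8.2 kcal/mol in electronic energy, the bromo member to one of 10.4 kcal/mol; the fluoro member's is the lower by 2.2 kcal/mol.

In the zero-point-corrected energy one finds a barrier of 7.9 kcal/mol for the fluoro member and of 10.0 kcal/mol for the bromo member; the gap is 2.1 kcal/mol, and the lower barrier is the fluoro member's.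

The fluoro member's barrier moves by -0.3 kcal/mol from electronic energy to the zero-point-corrected energy, the bromo member's by -0.4 kcal/mol; with its sign, as the bromo member's barrier less the fluoro member's, the gap reads +2.2 kcal/mol and then +2.1 kcal/mol: a move of 0.1 kcal/mol.

For the 551 pairs counted in this class, which 404 reactions make up, a single barrier moves by a median of 0.2 kcal/mol, the gap of a pair by a median of 0.1 kcal/mol, signs left aside; eight of ten gaps stay within 0.3 kcal/mol; the order that is called in electronic energy, in 390 pairs, stands in the zero-point-corrected energy in 380, is turned round in none and is too close to call in 10; this pair is among those counted.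

Should a further pair of this class come up, the gap in the zero-point-corrected energy is usually found within 0.3 kcal/mol of the gap in electronic energy; a barrier by itself moves by 0.2 kcal/mol in the median, at least twice as far as a gap (0.1 kcal/mol); these numbers leave aside how near the harmonic treatment comes to the truth.

Worked on this pair: a move of 0.1 kcal/mol, within the allowance of 0.3 kcal/mol; the order of the two holds, with the fluoro member the lower in electronic energy as in the zero-point-corrected energy.

How often such an estimate holds was counted on some computed cases of the class; for further cases it may hold less often.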